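In the reaction `CC(C)CCC[S@H+:5][SiH2-:7]>>CC(C)CCC[S:5][SiH3:7]`, S5 of the reactant carries three partners: H5, Si7 and a chain of three methylene groups that ends in an isopropyl group. As drawn, from left to right, this step is a shift of a hydrogen from sulfur to silicon in the Lewis adduct of a silylene with a single thiol molecule, the second half of the insertion into the S-H bond, computed in the gas phase. In the reactant, S5 bears a formal positive charge and Si7 a formal negative charge. Besides S5, Si7 carries two unnamed hydrogen atoms and no carbon group. S5 is drawn as a stereocentre in the reactant. In the product `CC(C)CCC[S:5][SiH3:7]`, both atoms are uncharged: S5 carries the chain and Si7, and Si7 carries three hydrogen atoms, the former H5 among them. H5 passes from S5 to Si7: the bond S5-H5 breaks and the bond Si7-H5 forms. Each barrier stands above the reactant at its lowest located minimum; all barriers rest on electronic energies from B3LYP-D3(BJ)/def2-SVP; no structure was relaxed in a solvent model: each such model acts on the gas-phase geometries as they are. This step has a barrier of 15.8 kcal/mol in the gas phase and one of 20.4 kcal/mol in a conductor-like polarizable continuum model of acetonitrile; that makes a shift of +4.6 kcal/mol. With 141 steps of this class counted, the shifts centre on a median of +3.7 kcal/mol, with eight of ten inside +2.8 kcal/mol to +4.6 kcal/mol; this step, itself counted, lies at the upper edge of that span. If a further step of this class is in question, the barrier in the conductor-like model of acetonitrile is estimated as the one in the gas phase plus 3.7 kcal/mol, the margin being 0.9 kcal/mol, the span's greatest distance from the median; the margin tells how well the one medium's barrier can stand in for the other's, nothing on the continuum model's accuracy. For the step at hand, 15.8 kcal/mol plus 3.7 kcal/mol gives 19.5 kcal/mol, while the conductor-like model of acetonitrile gives 20.4 kcal/mol, a distance of 0.9 kcal/mol, inside the margin; the barrier in the gas phase, left as it is, lies 4.6 kcal/mol from the value computed in the conductor-like model of acetonitrile.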